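Which groups sit on the reacting atoms? One partner is the same in all four members, the nitrone `C=C/[CH:9]=[N+:5](/C)[O-:6]`. Its carbon C9 carries a vinyl group and one hydrogen. Its nitrogen N5 carries a methyl group and the oxygen O6, with the formal positive charge on N5 and the formal negative charge on O6. The other partner is a terminal alkyne, drawn here for the ethyl member as `CC[C:2]#[CH:7]`. Its end carbon C7 carries a hydrogen, and its inner carbon C2 carries the group that varies.

What happens to these atoms as drawn? The ethyl member shows it: `C=C/[CH:9]=[N+:5](/C)[O-:6].CC[C:2]#[CH:7]>>C=C[C@@H:9]1[N:5](C)[O:6][CH:7]=[C:2]1CC`. The new bond C9-C2 forms, and the new bond O6-C7 forms. The reacting atoms C9, N5, O6, C7 and C2 make up a ring of five atoms at the transition state, and this holds in all four members. In the product `C=C[C@H:9]1[C:2](CC)=[CH:7][O:6][N:5]1C`, C9-N5 drops to a single bond, and the triple bond C2-C7 of the alkyne is drawn as a double bond inside the ring. The vinyl group stays on C9, the methyl group stays on N5, and C7 keeps its hydrogen.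

What differs between the members? Only the alkyne does. Beside the ethyl member stand the methoxy member with `[CH:7]#[C:2]OC`, the ethoxy member with `[CH:7]#[C:2]OCC` and the cyclopropyl member with `[CH:7]#[C:2]C1CC1`. In each of them the varied group is bonded directly to C2, one of the two carbons that take up a new bond. After ring closure that group stands on the ring atom next to C9, the atom bearing the vinyl group. As drawn, the four fall into two pairs. In the methoxy and ethoxy members an oxygen atom is bonded to C2, and in the ethyl and cyclopropyl members a carbon atom is.

What should the group on C2 do to the barrier? The forecaster reasoned that this group alone would decide the order, with the nitrone the same throughout. It pictured O6 as the nucleophilic end of the nitrone and C9 as the electrophilic end. The forecaster argued that a lone-pair donor on C2 would make C7 the electron-rich end of the alkyne and C2 the electron-poor end. It reasoned that this orientation would then force like onto like, and that the donor would raise the barrier. The forecaster thought that an alkoxy group beside the forming bond would also get in the way of the vinyl group. Ethoxy was thought to be a slightly stronger donor and slightly larger than methoxy, and the forecaster judged that it would stand highest, with methoxy just below. Ethyl should polarise the alkyne only weakly and so should have the lowest barrier. The forecaster reasoned that cyclopropyl would polarise the triple bond somewhat more than ethyl and would need a bit more space, which would put it between ethyl and the alkoxy pair.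

How high are the barriers? Here the level is ωB97M-V/def2-TZVP//B3LYP-D3(BJ)/def2-SVP in the gas phase, energies are told in electronic energy and a barrier is measured from the separated molecules, save where something else is named. The blind forecast that the barriers would rise in the order the ethyl member, the cyclopropyl member, the methoxy member and the ethoxy member stays open: the calculation does not settle it: in rising order of the barrier in electronic energy above the separated molecules at ωB97M-V/def2-TZVP//B3LYP-D3(BJ)/def2-SVP in the gas phase: the ethoxy member, 15.3 kcal/mol, and the methoxy member, 15.3 kcal/mol, and the cyclopropyl member, 16.0 kcal/mol, and the ethyl member, 16.0 kcal/mol, about the same. The spread of these values is a range of 0.7 kcal/mol between the lowest and the highest value of the barrier in electronic energy above the separated molecules at ωB97M-V/def2-TZVP//B3LYP-D3(BJ)/def2-SVP in the gas phase in the series. Beside it stands a range of 0.6 kcal/mol between the lowest and the highest value of the barrier in electronic energy above the separated molecules at B3LYP-D3(BJ)/def2-SVP in the gas phase in the series.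

Does the energy of the whole reaction change from member to member? In rising order of the reaction energy in electronic energy between the separate, relaxed molecules of the two sides at ωB97M-V/def2-TZVP//B3LYP-D3(BJ)/def2-SVP in the gas phase: the methoxy member, -49.5 kcal/mol, and the ethoxy member, -49.2 kcal/mol, about the same; the cyclopropyl member, -44.1 kcal/mol, and the ethyl member, -43.8 kcal/mol, about the same.

What do the two new bonds look like at the transition state? Their lengths come one at a time. In rising order of the length of C9-C2 at the transition state: the ethoxy member, 2.16 Å, and the methoxy member, 2.16 Å, about the same; the ethyl member, 2.24 Å, and the cyclopropyl member, 2.25 Å, about the same. In rising order of the length of O6-C7 at the transition state: the cyclopropyl member, 1.99 Å, and the ethyl member, 2.00 Å, about the same; the ethoxy member, 2.11 Å, and the methoxy member, 2.12 Å, about the same.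

How far have those bonds come? The bond orders are of Wiberg's kind, in the IAO basis, at B3LYP-D3(BJ)/def2-SVP. On average the two forming bonds stand at 34% of their change in bond order at the transition state of the ethyl member, and on average the two forming bonds stand at 32% of their change in bond order at the transition state of the methoxy member. On average the two forming bonds stand at 33% of their change in bond order at the transition state of the ethoxy member, and on average the two forming bonds stand at 33% of their change in bond order at the transition state of the cyclopropyl member. The transition state is early in all four members.

How evenly do the two bonds change? The pair with carbon on C2 shows a synchronicity of 0.96 at the transition state of the ethyl member and a synchronicity of 0.94 at the transition state of the cyclopropyl member. The pair with oxygen on C2 shows a synchronicity of 0.98 at the transition state of the methoxy member and a synchronicity of 0.98 at the transition state of the ethoxy member. O6-C7 and C9-C2 are about equally far along at the transition state of the ethyl member. C9-C2 and O6-C7 are about equally far along at the transition state of the ethoxy member, and at the transition state of the cyclopropyl member, O6-C7 and C9-C2 are about equally far along.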